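Which bonds change when `[CH2:3]=[CH:2][O:1][CH2:5]/[CH:4]=[CH:9]/OCC` goes over to `C=C[C@@H](CC=O)OCC`, and how much does the step cost?

The forecaster thought of a single shift running around a ring of six atoms the moment it saw the two structures. Let us read the drawing with care. C3 and C2 make up the vinyl group on O1, and O1 is bonded to C5. C4 links C5 to C9, and C9 carries the ethoxy group. The new bond C3-C9 forms and O1-C5 breaks. C2-O1 rises to a double bond and C5-C4 rises to a double bond, while C3-C2 drops to a single bond and C4-C9 drops to a single bond. The step drawn here, read from left to right, is a Claisen-type [3,3]-sigmatropic rearrangement of an allyl vinyl or allyl aryl ether, sulfide or amine. The reacting atoms form a ring of six atoms, and the transition state in question is a boat.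

The forecaster reasoned that the ethoxy group on C9 would steady positive character at that end. It expected C3-C9 to stay long for that reason, and it expected O1-C5 to be stretched only moderately beyond a single bond. The forecaster thought the boat would eclipse the two fragments and would lengthen C3-C9 a little more. The forecaster reasoned that the barrier should be that of the parent chair plus a penalty for the boat, with a little taken back by help from the ethoxy group. The forecaster concluded that the transition state would be central, with the breaking bond stretched and the forming bond still incomplete.

Now the calculation, beginning with the bond that breaks. On the oxygen side, the optimised path begins with O1-C5 measuring 1.43 Å at the reactant end of the path. The transition state has O1-C5 measuring 2.10 Å at the transition state. The forecast of 1.97 Å for O1-C5 is 0.13 Å shorter than the calculated value and counts as a hit.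

Next comes the new bond. At the other end of the ring, the path finishes with C3-C9 measuring 1.54 Å at the product end of the path. The optimised transition state has C3-C9 measuring 2.46 Å at the transition state. The forecast of 2.35 Å for C3-C9 is 0.11 Å shorter than the calculated value and counts as a hit.

Now for the electrons in that structure. The charges are IAO charges and the bond orders are of Wiberg's kind, in the IAO basis. The two bonds at the heart of the step carry O1-C5 with a bond order of 0.30 at the transition state and C3-C9 with a bond order of 0.26. On the vinyl side of the ring stand C2-O1 with a bond order of 1.46 and C3-C2 with a bond order of 1.50. On the allyl side stand C5-C4 with a bond order of 1.52 and C4-C9 with a bond order of 1.37. Measured against the two ends of the path, O1-C5 has covered 68% of the way to its product bond order, and C3-C9 has covered 27% of the way to its product bond order. The two forming and breaking bonds have made 47% of their change in bond order on average, with a synchronicity of 0.56 at the transition state. The blind forecast that the transition state would be central holds: this is a central transition state. Along the path the bonds change in one stage, and along the path C3-C9 lags behind O1-C5. The reacting oxygen goes from a charge of -0.33 e on O1 at the reactant end of the path to a charge of -0.45 e on O1 at the transition state. Its partner in the breaking bond goes from a charge of -0.03 e on C5 at the reactant end of the path to a charge of -0.14 e on C5 at the transition state.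

That leaves the cost you asked about. Barriers are counted from the minimum at the reactant end of the path; unless something else is named they are given in enthalpy, in the gas phase, at B3LYP-D3(BJ)/def2-SVP. The step as a whole comes with a reaction energy in enthalpy between the minima at the two ends of the path at B3LYP-D3(BJ)/def2-SVP in the gas phase that comes to -8.6 kcal/mol. The climb to the transition state comes out as a 27.1 kcal/mol barrier in enthalpy above the minimum at the reactant end of the path at B3LYP-D3(BJ)/def2-SVP in the gas phase. The blind forecast of 34.0 kcal/mol for the barrier in enthalpy above the minimum at the reactant end of the path at B3LYP-D3(BJ)/def2-SVP in the gas phase lies 6.9 kcal/mol over the calculated value.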